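In `[CH2:6]=[C:8](Br)[CH:4]=[O:7]` the bromine atom sits on C8, and C8 also carries the methylene end C6 and the aldehyde carbon C4, which bears one hydrogen and the oxygen O7. In `[CH:9]1=[CH:5]OCCC1` a ring of six atoms holds one double bond, C9-C5: C5 bears the ring oxygen and one hydrogen, and C9 bears a ring methylene group and one hydrogen. The step as drawn is `Br[C:8](=[CH2:6])[CH:4]=[O:7].C1CO[CH:5]=[CH:9]C1>>Br[C:8]1=[CH:4][O:7][C@@H:5]2OCCC[C@@H:9]2[CH2:6]1`. The step drawn here, read from left to right, is a hetero-Diels-Alder reaction of a heterodiene with an alkene. The four atoms C6, C8, C4 and O7 make up the heterodiene, and C9 and C5 make up the alkene. Two bonds form: C6-C9 forms between the methylene end of the heterodiene and the alkene carbon that carries the ring methylene group, and O7-C5 forms between the oxygen of the heterodiene and the alkene carbon that carries the ring oxygen. C6-C8 drops to a single bond, C4-O7 drops to a single bond, C9-C5 drops to a single bond, and C8-C4 rises to a double bond. New in the product is a second ring of six atoms, fused to the original ring at C9 and C5. C5 now bears two oxygens and one hydrogen, O7 stands between C4 and C5, and C5 and C9 are both stereocentres. In this class two molecules meet at the saddle point; level, geometries and harmonic frequencies: B3LYP-D3(BJ)/def2-SVP; ideal gases, 298.15 K, 1 atm each; barriers count from the separated molecules. The path computed for this step runs through the exo saddle point. To reach a free energy of activation the electronic barrier is corrected for zero-point energy, for thermal enthalpy and, through minus the temperature times its change, for entropy. In free energy the barrier of this step reads 28.0 kcal/mol, in electronic energy 13.5 kcal/mol: they differ by the correction, +14.5 kcal/mol. At the saddle point the two partners travel and tumble as one body; the free motion that is lost shows in the entropy term, +13.2 kcal/mol by itself. Over 153 counted steps of the class: a median correction of +14.6 kcal/mol, +13.8 kcal/mol to +15.5 kcal/mol for four in five; this step's correction lies inside that range. An estimate for a further step of the class: its electronic barrier and 14.6 kcal/mol on top, give or take 0.9 kcal/mol; at least four counted steps in five bear that out. Tried on this step: 13.5 kcal/mol and 14.6 kcal/mol add up to 28.1 kcal/mol; the calculation gives 28.0 kcal/mol: 0.1 kcal/mol off, inside the margin.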